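`CO[C@H:1](C)[CH2:9][S@:2](C)=[O:6]`

Two bonds have to break, H1-C1 and C9-S2, and one bond, H1-O6, has to form. The reactant `CO[C@H](C)C[S@](C)=O` carries the named atoms as `CO[C@H:1](C)[CH2:9][S@:2](C)=[O:6]`. C1 bears a methoxy group, a methyl group, the hydrogen H1 and the methylene carbon C9. C9 is bonded to the sulfur S2, which carries a methyl group and the oxygen O6. The oxygen O6 takes up H1 from C1, and the sulfur S2 leaves C9. C1-C9, drawn single in the reactant, rises to a double bond in the product, and S2-O6, drawn double, drops to a single bond. The whole change reads `CO[C@H:1](C)[CH2:9][S@:2](C)=[O:6]>>CO[C:1](C)=[CH2:9].C[S:2][OH:6]`. One molecule gives two: the enol ether `[CH2:9]=[C:1](C)OC` and the sulfur fragment `C[S:2][OH:6]`, in which O6 now holds the former H1. The saddle point and the minima on both sides were optimised at B3LYP-D3(BJ)/def2-SVP in the gas phase, and every other level is a single point on those structures. How high is the barrier at the level of the geometries? What does each of the other levels give for it, and which way does the number shift? As a convention for what comes next, energies are given in electronic energy at B3LYP-D3(BJ)/def2-SVP in the gas phase, unless something else is named, and a barrier is counted from the reactant at its lowest located minimum. For the step itself the calculation finds a 27.4 kcal/mol barrier in electronic energy above the reactant at its lowest located minimum at B3LYP-D3(BJ)/def2-SVP in the gas phase. The two sides are set apart by a reaction energy in electronic energy between the separate, relaxed molecules of the two sides at B3LYP-D3(BJ)/def2-SVP in the gas phase that comes to 6.3 kcal/mol. The next level keeps the name of the method and changes the basis set, and it yields a 33.9 kcal/mol barrier in electronic energy above the reactant at its lowest located minimum at B3LYP-D3(BJ)/def2-TZVP//B3LYP-D3(BJ)/def2-SVP in the gas phase. Against the level of the geometries, in electronic energy in the gas phase, the change from B3LYP-D3(BJ)/def2-SVP to B3LYP-D3(BJ)/def2-TZVP//B3LYP-D3(BJ)/def2-SVP raises the barrier, counted from the reactant at its lowest located minimum, by 6.5 kcal/mol. The balance of the two sides is here a reaction energy in electronic energy between the separate, relaxed molecules of the two sides at B3LYP-D3(BJ)/def2-TZVP//B3LYP-D3(BJ)/def2-SVP in the gas phase that comes to 11.1 kcal/mol. The remaining level bears another name, and with it comes a 34.8 kcal/mol barrier in electronic energy above the reactant at its lowest located minimum at ωB97X-D/6-311+G(d,p)//B3LYP-D3(BJ)/def2-SVP in the gas phase. Here, in electronic energy in the gas phase, the change from B3LYP-D3(BJ)/def2-SVP to ωB97X-D/6-311+G(d,p)//B3LYP-D3(BJ)/def2-SVP raises the barrier, counted from the reactant at its lowest located minimum, by 7.4 kcal/mol. For the products this level has a reaction energy in electronic energy between the separate, relaxed molecules of the two sides at ωB97X-D/6-311+G(d,p)//B3LYP-D3(BJ)/def2-SVP in the gas phase that comes to 5.4 kcal/mol.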